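In `COc1ccccc1[C:3]([CH2:9][O:6][CH:7]=[CH2:8])=[CH2:5]` an ortho-methoxyphenyl group sits on C3, the middle atom of the three-carbon unit C9, C3 and C5. C3 is joined to the methylene end C5 by a double bond and to the methylene C9 by a single bond. C9 carries the oxygen O6, and O6 carries the vinyl group made of C7 and C8. The aryl group therefore stands on a ring atom of the coming transition state, next to C5 and C9, while C8 and C5 are both bare methylene ends. The reaction as drawn is `COc1ccccc1[C:3]([CH2:9][O:6][CH:7]=[CH2:8])=[CH2:5]>>COc1ccccc1[C:3](=[CH2:9])[CH2:5][CH2:8][CH:7]=[O:6]`. C8-C5 forms and O6-C9 breaks. C7-O6 rises to a double bond and C9-C3 rises to a double bond, while C8-C7 drops to a single bond and C3-C5 drops to a single bond. In `[CH2:9]=[C:3]([CH2:5][CH2:8][CH:7]=[O:6])c1ccccc1OC` C7 and O6 make up an aldehyde group, C9 is a methylene end on C3, and the aryl group still sits on C3.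

The fork lies in the shape of the ring, for both paths change the same bonds and end at the same structure. On the boat path the six ring atoms O6, C7, C8, C5, C3 and C9 lie at the saddle point roughly as in the boat form of cyclohexane; on the chair path they lie roughly as in its chair form.

The forecaster reasoned that the chair would keep the two partial bonds staggered and the middle atoms C7 and C3 apart. It reasoned that the boat would bring C7 and C3 face to face and would eclipse the hydrogens on C8 and C5. The forecaster thought that the aryl group on C3 would bias neither fold, and that its electronic effect would cancel between the two transition states. The forecaster assumed that nothing in the chain would force a boat or work against a chair. The forecaster expected that the chair path would have the lower barrier, and it expected that the gap would be of the usual size.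

Unless the sentence names something else, read every energy as electronic energy at ωB97M-V/def2-TZVP on geometries from B3LYP-D3(BJ)/def2-SVP in the gas phase and every barrier as measured from the reactant at its lowest located minimum. The blind forecast that the chair path would have the lower barrier holds: the barrier in electronic energy above the reactant at its lowest located minimum at ωB97M-V/def2-TZVP//B3LYP-D3(BJ)/def2-SVP in the gas phase on the boat path, 35.7 kcal/mol, is higher than that on the chair path, 31.7 kcal/mol. On the size of the gap, the blind forecast of 4.0 kcal/mol for the gap by which the chair path would lie below the other, both barriers taken in electronic energy above the reactant at its lowest located minimum at ωB97M-V/def2-TZVP//B3LYP-D3(BJ)/def2-SVP in the gas phase, came out exactly right, which counts as a hit.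

How far has each path come at its saddle point? The bond orders are of Wiberg's kind, in the IAO basis, at B3LYP-D3(BJ)/def2-SVP. The boat path reaches a structure with 2.40 Å for C8-C5 and 1.95 Å for O6-C9 at the boat transition state. Taking its two changing bonds in turn, at the boat transition state, O6-C9 is further along than C8-C5. The chair path reaches a structure with 2.35 Å for C8-C5 and 1.90 Å for O6-C9 at the chair transition state. Taking the same two bonds there, at the chair transition state, C8-C5 is less advanced than O6-C9.

The chair path is favoured over the boat path, of the paths computed: the barrier in electronic energy above the reactant at its lowest located minimum at ωB97M-V/def2-TZVP//B3LYP-D3(BJ)/def2-SVP in the gas phase of the chair path lies 4.0 kcal/mol below that of the boat path.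

What sets the two saddle points apart? The overall progress of the ring bonds comes up for comparison, and the mean share of their change in bond order that the two forming and breaking bonds have made at the boat transition state, 43%, and that at the chair transition state, 41%, are about the same. As for the place of the saddle point along each path, the transition state is central in both paths. A further measure is the synchronicity: the synchronicity at the boat transition state, 0.70, is smaller than that at the chair transition state, 0.76. The two paths share their reactant and their product, and the reaction energy in electronic energy between the reactant and the product, each at its lowest located minimum at ωB97M-V/def2-TZVP//B3LYP-D3(BJ)/def2-SVP in the gas phase on the boat path, -17.6 kcal/mol, and that on the chair path, -17.6 kcal/mol, are about the same. One further pair of barriers remains: the barrier in electronic energy above the reactant at its lowest located minimum at B3LYP-D3(BJ)/def2-SVP in the gas phase on the boat path, 30.0 kcal/mol, is higher than that on the chair path, 26.9 kcal/mol.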